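`OC[C:9]([CH2:4][O:8][CH:6]=[CH2:2])=[CH2:5]`

Both reactants are drawn on one frame: a vinyl group on O8, a methylene carbon, C4, joining O8 to C9, and a terminal methylene carbon, C5, doubly bonded to C9. In `[CH2:2]=[CH:6][O:8][CH2:4][C:9](=[CH2:5])CO` the third substituent on C9 is the hydroxymethyl group, and in `[CH2:2]=[CH:6][O:8][CH2:4][C:9](=[CH2:5])c1cc(F)cc(F)c1` it is the 3,5-difluorophenyl group. Nothing else differs. The change therefore sits on C9 itself. C2-C5 forms at C5 and O8-C4 breaks at C4, and both of these carbons are neighbours of C9. As drawn, C4-C9 and C6-O8 rise to double bonds, and C9-C5 and C2-C6 drop to single bonds. No bond to C9 forms or breaks.

The forecaster reasoned that the hydroxyl of the hydroxymethyl group could reach O8 in the reactant, and that O8 would attract it more strongly as it became a carbonyl oxygen. It argued that this contact should tighten along the reaction and should favour the transition state over the reactant. The hydroxymethyl group was also expected to favour the charge-separated character of the transition state. For the 3,5-difluorophenyl group the forecaster expected conjugation in the reactant and the transition state alike, and it reasoned that the electron-poor ring should disfavour the partial positive charge on the allyl fragment. The forecaster concluded that the hydroxymethyl member would have the lower barrier by a clear gap.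

What follows is electronic energy at ωB97M-V/def2-TZVP on geometries from B3LYP-D3(BJ)/def2-SVP in the gas phase wherever nothing else is named, with each barrier counted from the reactant at its lowest located minimum. The blind forecast that the hydroxymethyl member would have the lower barrier does not hold: the barrier in electronic energy above the reactant at its lowest located minimum at ωB97M-V/def2-TZVP//B3LYP-D3(BJ)/def2-SVP in the gas phase for the hydroxymethyl member, 36.8 kcal/mol, is higher than that for the 3,5-difluorophenyl member, 35.5 kcal/mol. As for the size of the gap, the blind forecast of 1.5 kcal/mol for the gap by which the hydroxymethyl member would lie below the other, both barriers taken in electronic energy above the reactant at its lowest located minimum at ωB97M-V/def2-TZVP//B3LYP-D3(BJ)/def2-SVP in the gas phase, came out 2.8 kcal/mol too large. From one member to the other, the barrier in electronic energy above the reactant at its lowest located minimum at ωB97M-V/def2-TZVP//B3LYP-D3(BJ)/def2-SVP in the gas phase of the 3,5-difluorophenyl member lies 1.3 kcal/mol below that of the hydroxymethyl member. The method behind the geometries supplies a second pair of barriers: the barrier in electronic energy above the reactant at its lowest located minimum at B3LYP-D3(BJ)/def2-SVP in the gas phase for the hydroxymethyl member, 30.5 kcal/mol, and that for the 3,5-difluorophenyl member, 30.6 kcal/mol, are about the same.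

At each transition state the reacting atoms form a ring of six atoms in a boat. Bond orders are Wiberg bond orders in the IAO basis, at B3LYP-D3(BJ)/def2-SVP. The inquiry starts at C4, the neighbour of C9 that holds O8. O8-C4 at the transition state of the 3,5-difluorophenyl member, 1.91 Å, is shorter than that bond at the transition state of the hydroxymethyl member, 1.99 Å. In terms of bond order, the share of its change in bond order that O8-C4 has made at the transition state of the hydroxymethyl member, 59%, is larger than that at the transition state of the 3,5-difluorophenyl member, 53%. Then comes C2-C5, the new bond, at the other neighbour of C9. C2-C5 at the transition state of the hydroxymethyl member, 2.45 Å, is longer than that bond at the transition state of the 3,5-difluorophenyl member, 2.36 Å. Its bond order gives a further comparison: the share of its change in bond order that C2-C5 has made at the transition state of the hydroxymethyl member, 28%, and that at the transition state of the 3,5-difluorophenyl member, 32%, are about the same.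

Within each member the two bonds can be set against each other. At the transition state of the hydroxymethyl member, O8-C4 is further along than C2-C5, and at the transition state of the 3,5-difluorophenyl member, C2-C5 is less advanced than O8-C4. The transition state is central in both members.

The step ends at `[CH2:4]=[C:9](CO)[CH2:5][CH2:2][CH:6]=[O:8]` for one member and at `[CH2:4]=[C:9]([CH2:5][CH2:2][CH:6]=[O:8])c1cc(F)cc(F)c1` for the other, each with an aldehyde carbon at C6. The reaction energy in electronic energy between the separate, relaxed molecules of the two sides at ωB97M-V/def2-TZVP//B3LYP-D3(BJ)/def2-SVP in the gas phase for the hydroxymethyl member, -19.1 kcal/mol, and that for the 3,5-difluorophenyl member, -18.5 kcal/mol, are about the same.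

Does the C2-C5 distance at the transition state go along with the barrier in this pair?

In this pair the lower barrier in electronic energy above the reactant at its lowest located minimum at ωB97M-V/def2-TZVP//B3LYP-D3(BJ)/def2-SVP in the gas phase goes with the shorter C2-C5 distance at the transition state.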